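Question: for the substitution `CC(C)[O-:4].COC[CH2:7][Br:2]>>COC[CH2:7][O:4]C(C)C.[Br-:2]`, state what "the barrier" amounts to and how that number depends on the way it is quoted.

Answer. Start from the structures as drawn. In `CC(C)[O-:4]` the oxygen O4 bears the formal negative charge and sits on a carbon that carries two methyl groups. In `COC[CH2:7][Br:2]` the carbon C7 is a methylene group bonded to the bromine Br2, and its other neighbour is a second methylene group that is attached to a methoxy oxygen. On the product side stand the ether `COC[CH2:7][O:4]C(C)C` and the free anion `[Br-:2]`. Two bonds change in this step: O4-C7 forms and C7-Br2 breaks. The formal negative charge passes from O4 to Br2.

Three questions are open. How high is the saddle point above the two starting species? How does this height vary when other levels of theory are applied to the same geometries? How does it respond to the surrounding medium?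

An energy needs a convention: unless something else is named, an energy here is an electronic energy at ωB97M-V/def2-TZVP on geometries from B3LYP-D3(BJ)/ma-def2-SVP (with p functions on hydrogen) in a conductor-like polarizable continuum model of acetonitrile, and a barrier is counted from the separated molecules; the geometries were optimised in that medium too. On that convention the calculation yields a barrier of 4.6 kcal/mol in electronic energy above the separated molecules at ωB97M-V/def2-TZVP//B3LYP-D3(BJ)/ma-def2-SVP (with p functions on hydrogen) in a conductor-like polarizable continuum model of acetonitrile.

Next, the level of theory. Side by side, keeping the structures of the saddle point and of the minima on both sides as B3LYP-D3(BJ)/ma-def2-SVP (with p functions on hydrogen) gave them, the barrier in electronic energy above the separated molecules in a conductor-like polarizable continuum model of acetonitrile is 4.1 kcal/mol at B3LYP-D3(BJ)/ma-def2-SVP (with p functions on hydrogen), 1.7 kcal/mol at B3LYP-D3(BJ)/def2-TZVP, 5.0 kcal/mol at M06-2X/def2-TZVP and 4.6 kcal/mol at ωB97M-V/def2-TZVP.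

Finally, the medium, each time set against the isolated species. For the chlorinated solvent, going from the gas phase to a conductor-like polarizable continuum model of dichloromethane at B3LYP-D3(BJ)/ma-def2-SVP (with p functions on hydrogen), both on the geometries optimised in a conductor-like polarizable continuum model of acetonitrile, in electronic energy, raises the barrier, counted from the separated molecules, by 20.4 kcal/mol. For the nitrile solvent, going from the gas phase to a conductor-like polarizable continuum model of acetonitrile at B3LYP-D3(BJ)/ma-def2-SVP (with p functions on hydrogen), both on the geometries optimised in a conductor-like polarizable continuum model of acetonitrile, in electronic energy, raises the barrier, counted from the separated molecules, by 22.7 kcal/mol. For the aqueous continuum, going from the gas phase to a conductor-like polarizable continuum model of water at B3LYP-D3(BJ)/ma-def2-SVP (with p functions on hydrogen), both on the geometries optimised in a conductor-like polarizable continuum model of acetonitrile, in electronic energy, raises the barrier, counted from the separated molecules, by 23.1 kcal/mol.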